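Bonds to make and break, by the labels in `C1CO[B:8]([CH2:6][CH:1]=[CH2:4])O1.[CH2:9]=[O:5]>>C1CO[B:8]([O:5][CH2:9][CH2:4][CH:1]=[CH2:6])O1`: C4-C9 forms between the end of the allyl chain and the carbonyl carbon, B8-O5 forms between boron and the carbonyl oxygen, and C6-B8 breaks at the other end of the chain. The boron molecule has B8 in a five-membered ring with two oxygens and two methylene carbons, and the three-carbon chain hangs on B8 through C6. C6 is a methylene, C1 bears one hydrogen, and C4 is a methylene end, with the double bond between C1 and C4; the chain carries no other substituent. The second molecule is formaldehyde: C9 bears two hydrogens and is doubly bonded to O5, with no further group on the carbonyl carbon. In the same step C1-C6 rises to a double bond, C4-C1 drops to a single bond and O5-C9 drops to a single bond. At the transition state the reacting atoms form a ring of six atoms, in a boat. New in the product: boron bears oxygen where it bore carbon, C9 has become a methylene between O5 and C4, and C6 is the methylene end of a new terminal alkene.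

A card (the numbers of one class's reactions, counted together) of this reaction's class rests on 37 reactions that we have computed ourselves; each is, as drawn, an allylboration of an aldehyde; without exception they pair 2-allyl-1,3,2-dioxaborolane with an aliphatic aldehyde, or a dimethyl allylic boronate with an aliphatic aldehyde or oxazole-2-carbaldehyde; where a reaction has more than one path, the card counts the one that passes through a boat-shaped saddle point. At ωB97M-V/def2-TZVP//B3LYP-D3(BJ)/def2-SVP in the gas phase, all energies are electronic; a barrier counts from the separated molecules. The card's barriers: median 11.7 kcal/mol; eight in ten from 9.1 kcal/mol to 14.3 kcal/mol. The card checks itself: one member is left out and estimated by the median of the rest, and so each in turn; the mean miss is 1.8 kcal/mol, and 62% of the members are met within two kcal/mol. Made without this reaction, the estimate is 11.7 kcal/mol. This reaction's barrier from the calculation itself is 9.2 kcal/mol. This reaction's barrier falls at the lower edge of the span of eight of ten of the card's barriers, within 0.1 kcal/mol of that end. The estimate stands 2.5 kcal/mol too high, which is larger than the 1.8 kcal/mol that the card errs by on the mean. At the saddle point, eight of ten of the card's reactions show C4-C9 at 2.22 Å to 2.38 Å; estimate 2.27 Å, calculation 2.28 Å; eight of ten of the card's reactions show B8-O5 at 1.52 Å to 1.62 Å; estimate 1.57 Å, calculation 1.54 Å; eight of ten of the card's reactions show C6-B8 at 1.72 Å to 1.81 Å; estimate 1.77 Å, calculation 1.74 Å.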